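Take the groups on the reacting atoms straight from the drawing: `C[S@:8]([CH2:6][CH:9]=[CH2:7])=[N:3]C(=O)c1ccc([N+](=O)[O-])cc1>>C[S:8][N:3](C(=O)c1ccc([N+](=O)[O-])cc1)[CH2:7][CH:9]=[CH2:6]`. The step drawn here, read from left to right, is a [2,3] rearrangement of an allyl sulfilimine to an N-allyl sulfenamide. What do you see at sulfur on the left? S8 carries a methyl group and an allyl chain, and it holds that chain through the methylene carbon C6. C6 is joined to the inner carbon C9, and C9 has a double bond to the terminal methylene carbon C7. Do the chain ends bear any substituent? They do not: C6 and C7 each hold two hydrogens. And at nitrogen? N3 carries a para-nitrobenzoyl group through its carbonyl carbon, and it has a double bond to sulfur. Sulfur is drawn as a stereocentre on this side.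

Now look at the right. This molecule is an isomer of the one you began with, an N-allyl sulfenamide, and its nitrogen has three neighbours: the acyl carbon, sulfur and the allyl chain. Which bond is new? C7-N3 forms, tying nitrogen to the carbon that ended the chain on the left. Which bond is gone? C6-S8 breaks, and sulfur has no bond to the chain on this side. Inside the chain, C9-C6 rises to a double bond and C7-C9 drops to a single bond, which makes C6 the terminal methylene carbon. The bond between sulfur and nitrogen is drawn double on the left and single on the right, and no stereocentre is drawn at sulfur in the product.

Energies, geometries and harmonic frequencies alike come from B3LYP-D3(BJ)/def2-SVP, gas phase; throughout this class one molecule becomes another; both reaction energies are taken between the reactant and the product, each at its lowest located minimum, the reactant side's energy being taken off the product side's. The correction of this step is +0.8 kcal/mol: its reaction energy is -21.5 kcal/mol in electronic energy and -20.7 kcal/mol with zero-point energy. The correction is a change in zero-point energy, the energy that every vibration keeps even at absolute zero: no molecule is gained or lost here, so the correction reflects stiffer or softer vibrations, not more or fewer of them. Over 17,607 computed steps of every class in which one molecule becomes another (up to 26 non-hydrogen atoms), the middle one of the corrections is 0.0 kcal/mol; four in five stay between -0.9 kcal/mol and +1.9 kcal/mol; so the rule by the count of molecules reads, for a step of no known class: its electronic reaction energy unchanged, with 1.9 kcal/mol as the margin. Among 70 counted steps of this class the median correction is +1.1 kcal/mol; +0.6 kcal/mol to +1.3 kcal/mol holds four in five; the step told here stands inside that range. For a further step of the class: add 1.1 kcal/mol to its electronic reaction energy to obtain the one with zero-point energy; margin 0.5 kcal/mol (how far that range reaches from its median: at least four in five of the counted steps stay within that margin); what the margin covers is the correction's spread, not the error of a reaction energy. This step by the count of molecules: -21.5 kcal/mol unchanged, against -20.7 kcal/mol from the calculation, a gap of 0.8 kcal/mol, inside the count's margin of 1.9 kcal/mol. The class's rule on this step: -21.5 kcal/mol plus 1.1 kcal/mol gives -20.4 kcal/mol, which lies 0.3 kcal/mol from the computed -20.7 kcal/mol, inside the class's margin of 0.5 kcal/mol; here the class's rule comes nearer. Oxidised sulfur needs a larger basis than def2-SVP. B3LYP-D3(BJ)/def2-SVP puts this step's electronic reaction energy too low: on the same geometries ωB97M-V/def2-TZVP gives -15.3 kcal/mol.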